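Problem. Two small molecules, `C/C=C(/C)N` and `[H]/N=C(\C)N`, join to give `C=C(N)C(C)C(C)(N)N`; with labels on the reacting atoms the step reads `C/[CH:1]=[C:8](\N)[CH3:7].[H]/[N:4]=[C:2](\C)N>>C[CH:1]([C:8](N)=[CH2:7])[C:2](C)(N)[NH2:4]`. How high is the barrier, and which of the two new bonds, C2-C1 or N4-H7, is further along at the transition state? The RGD1 data set reports no path followed from this saddle point at a DFT level; it assigned the saddle point to this reaction with a trained classifier. The saddle point and the energies are the set's: electronic energies at B3LYP-D3/TZVP in the gas phase, each side as the set optimised it, each molecule on its own. Ours, at B3LYP-D3(BJ)/def2-SVP on the set's geometries, are the bond orders (Wiberg, IAO basis) and the IAO charges.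

Solution. Begin by comparing the drawn structures. In the reactants H7 sits on the methyl carbon C7, which hangs on C8, and C8 is doubly bonded to C1. In the product C1 is attached to C2, the former H7 sits on N4, C2-N4 has dropped from a double to a single bond, and the carbon-carbon double bond lies between C8 and C7. So C2-C1 forms, N4-H7 forms and C7-H7 breaks. The reacting atoms C1, C2, N4, H7, C7 and C8 make a ring of six atoms at the transition state.

What would one expect from the structures alone? The forecaster reasoned that the amino group on C8 should help C1 attack a carbon centre. It also reasoned that C2, flanked by two nitrogens, would be a poor target for that attack, so the barrier should resemble that of unactivated partners. For the geometry, the forecaster pictured a long forming carbon-carbon contact. It thought N4 would take up a hydrogen readily, so H7 should sit a little nearer to N4 than an even sharing would put it.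

Now the height of the step. The computed energies show a barrier above the separate reactants that comes to 34.3 kcal/mol. On that number, the blind forecast of 34.0 kcal/mol for the barrier lies 0.3 kcal/mol under the calculated value and counts as a hit. The balance between the two sides is a reaction energy that comes to -2.8 kcal/mol. For the back reaction the calculation has a 37.1 kcal/mol reverse barrier above the product.

Next, the geometry of the six-atom ring. The optimised saddle point has 2.31 Å for C2-C1 and 1.24 Å for N4-H7 and 1.49 Å for C7-H7 at the transition state. For the carbon-carbon contact, the forecast of 2.15 Å for C2-C1 is 0.16 Å shorter than the calculated value. The forecast of 1.35 Å for N4-H7 is 0.11 Å longer than the calculated value and counts as a hit.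

Distances of different kinds of bond are awkward to set side by side, and the bond orders serve here. As shares of each bond's change: C2-C1 has made 36% of its change in bond order, and N4-H7 has made 59% of its change in bond order. N4-H7 is further along than C2-C1 at the transition state.

Answer: a barrier of 34.3 kcal/mol above the separate reactants at B3LYP-D3/TZVP; N4-H7 further along than C2-C1 at the transition state.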